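Take the structures as drawn, `C[C:8]([CH3:1])=[C:9](C)/[CH:3]=[N:4]/c1cc(F)cc(F)c1>>C[C:8](=[CH2:1])/[C:9](C)=[CH:3]\[NH:4]c1cc(F)cc(F)c1`, and ask which groups sit on the reacting atoms. C1 is a methyl carbon on C8, and H1 is one of its hydrogens. C8 carries a second methyl group. C9 carries a third methyl group and the imine carbon C3. N4 carries a difluorophenyl ring. What must change? The drawing demands that H1-N4 forms and H1-C1 breaks. C1-C8 rises to a double bond and C9-C3 rises to a double bond. C8-C9 drops to a single bond and C3-N4 drops to a single bond.

As drawn, from left to right, this step is a [1,5] sigmatropic shift of hydrogen from a methyl group, cis to the imine carbon and facing the lone pair of nitrogen, to the nitrogen of a 1-azadiene, giving a dienamine.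

How high should the barrier be? The forecaster reasoned that such a shift would be thermally allowed yet demand considerable geometric reorganisation. It argued that the hydrogen would leave a carbon of no particular acidity. The forecaster reasoned that the nitrogen would be only modestly basic because the difluorophenyl ring would draw electron density away from it. It expected the nitrogen terminus to lower the cost somewhat. And the energy of the product? The forecaster reasoned that turning an imine into an enamine would cost energy. It expected the lost alkene substitution to add to that cost. It thought that extended conjugation with the nitrogen lone pair and the aryl ring would partly compensate. The forecaster expected the product to lie above the reactant.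

A number means nothing until its setting is fixed. The setting, unless another is named: electronic energy, ωB97M-V/def2-TZVP//B3LYP-D3(BJ)/def2-SVP, the gas phase, with a barrier measured from the reactant at its lowest located minimum.

So what is the height of the saddle point? The calculation finds a barrier of 30.6 kcal/mol in electronic energy above the reactant at its lowest located minimum at ωB97M-V/def2-TZVP//B3LYP-D3(BJ)/def2-SVP in the gas phase. The blind forecast of 33.0 kcal/mol for the barrier in electronic energy above the reactant at its lowest located minimum at ωB97M-V/def2-TZVP//B3LYP-D3(BJ)/def2-SVP in the gas phase was 2.4 kcal/mol too high.

That figure leaves the vibrations aside, so what remains once they enter? Next comes a barrier of 27.8 kcal/mol in electronic energy with zero-point energy above the reactant at its lowest located minimum at ωB97M-V/def2-TZVP//B3LYP-D3(BJ)/def2-SVP in the gas phase. And with the thermal terms? The step then has a barrier of 27.1 kcal/mol in enthalpy above the reactant at its lowest located minimum at ωB97M-V/def2-TZVP//B3LYP-D3(BJ)/def2-SVP in the gas phase. Moving on, the step carries a barrier of 29.2 kcal/mol in free energy (harmonic, 1 atm) above the reactant at its lowest located minimum at ωB97M-V/def2-TZVP//B3LYP-D3(BJ)/def2-SVP in the gas phase. What of the soft vibrations? Their treatment brings a barrier of 28.7 kcal/mol in free energy (low modes after Grimme, 1 atm) above the reactant at its lowest located minimum at ωB97M-V/def2-TZVP//B3LYP-D3(BJ)/def2-SVP in the gas phase.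

One convention is still open. A standard state names the reference concentration of a dissolved species, or the reference pressure of a gas, to which a free energy is tied. On the concentration reference, the step carries a barrier of 29.2 kcal/mol in free energy (harmonic, 1 M) above the reactant at its lowest located minimum at ωB97M-V/def2-TZVP//B3LYP-D3(BJ)/def2-SVP in the gas phase. Beside it stands a barrier of 28.7 kcal/mol in free energy (low modes after Grimme, 1 M) above the reactant at its lowest located minimum at ωB97M-V/def2-TZVP//B3LYP-D3(BJ)/def2-SVP in the gas phase.

Is the electronic figure tied to one functional? The geometries can stay fixed while other levels are asked. With the saddle point and the minima on both sides kept as optimised at B3LYP-D3(BJ)/def2-SVP, the barrier in electronic energy above the reactant at its lowest located minimum in the gas phase comes to 26.1 kcal/mol at B3LYP-D3(BJ)/def2-SVP, 28.4 kcal/mol at B3LYP-D3(BJ)/def2-TZVP, 29.9 kcal/mol at M06-2X/6-311+G(d,p), 26.3 kcal/mol at PBE0-D3(BJ)/def2-TZVP and 30.6 kcal/mol at ωB97M-V/def2-TZVP. What does each departure from the geometry's own level do? To begin with, from B3LYP-D3(BJ)/def2-SVP to B3LYP-D3(BJ)/def2-TZVP//B3LYP-D3(BJ)/def2-SVP the barrier, counted from the reactant at its lowest located minimum, rises by 2.3 kcal/mol; both barriers are in electronic energy in the gas phase. Next, from B3LYP-D3(BJ)/def2-SVP to M06-2X/6-311+G(d,p)//B3LYP-D3(BJ)/def2-SVP the barrier, counted from the reactant at its lowest located minimum, rises by 3.8 kcal/mol; both barriers are in electronic energy in the gas phase. Finally, from B3LYP-D3(BJ)/def2-SVP to PBE0-D3(BJ)/def2-TZVP//B3LYP-D3(BJ)/def2-SVP the barrier, counted from the reactant at its lowest located minimum, moves by 0.2 kcal/mol: the two values count as about the same; both barriers are in electronic energy in the gas phase.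

Where does the step lead? The path has a reaction energy that comes to -0.2 kcal/mol in electronic energy between the minima at the two ends of the path at ωB97M-V/def2-TZVP//B3LYP-D3(BJ)/def2-SVP in the gas phase. The geometry's own level has a reaction energy that comes to -0.6 kcal/mol in electronic energy between the minima at the two ends of the path at B3LYP-D3(BJ)/def2-SVP in the gas phase. The step also has a reaction energy that comes to 2.6 kcal/mol in electronic energy between the reactant and the product, each at its lowest located minimum at ωB97M-V/def2-TZVP//B3LYP-D3(BJ)/def2-SVP in the gas phase. The blind forecast of 4.0 kcal/mol for the reaction energy in electronic energy between the reactant and the product, each at its lowest located minimum at ωB97M-V/def2-TZVP//B3LYP-D3(BJ)/def2-SVP in the gas phase was 1.4 kcal/mol too high, which counts as a hit.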